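`C[C:2]1=[C:5](c2ccccc2Cl)[C@H:3]2CC[C@@H:6]1[C:8]2=[O:1]`

The six-membered ring of the reactant is spanned by a carbonyl bridge. Within that ring, C2 and C5 are joined by a double bond. C2 carries a methyl group and C5 carries an ortho-chlorophenyl group. Next to these two carbons stand the bridgeheads: C3 is bonded to C5, and C6 is bonded to C2. Each bridgehead bears one hydrogen, and the two are linked on one side by two methylene groups and on the other by the carbonyl carbon C8, which holds O1. The methyl group therefore sits one bond from C6, and the aryl group sits one bond from C3.

The reaction as drawn is `C[C:2]1=[C:5](c2ccccc2Cl)[C@H:3]2CC[C@@H:6]1[C:8]2=[O:1]>>C[C:2]1=[CH:6]CC[CH:3]=[C:5]1c1ccccc1Cl.[C-:8]#[O+:1]`. As drawn, from left to right, this step is a cheletropic loss of carbon monoxide from a cyclic ketone to a diene.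

Two bonds break, C3-C8 and C6-C8, and C8 leaves with O1 as carbon monoxide, with a triple bond drawn between the two atoms. In the remaining ring, C3-C5 rises to a double bond, C2-C6 rises to a double bond, and C5-C2 drops to a single bond. The drawn product keeps the same ring carbons, with the methyl group still on C2 and the aryl group still on C5, and its two double bonds are conjugated.

The forecaster reasoned that the conjugated diene and the very stable carbon monoxide should make the step strongly exothermic. An orbital-allowed loss of the ketone bridge was expected to need a barrier well below the strength of an ordinary carbon-carbon bond. The forecaster argued that the two breaking bonds would not be equivalent. Stretching C3-C8 was expected to place electron deficiency or radical character on C3, and the forecaster mistakenly took this to be shared through C5 into the aryl ring; C5 is the middle carbon of the allyl unit, so the sharing would be with C2 instead. On that mistaken premise, the aryl ring should be a better sink than the single methyl group on C2 that was taken to assist C6, though in fact each group probably does more for the farther bridgehead. The forecaster concluded that C3-C8 would change ahead of C6-C8. The whole change was expected to run in one continuous stage, with no intermediate and no hidden second stage. The forecaster reasoned that so exothermic a step should reach its transition state early.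

The path can now be followed from the reactant end. In what comes next, unless something else is named, an energy here is an electronic energy at B3LYP-D3(BJ)/def2-SVP in the gas phase, and a barrier is counted from the minimum at the reactant end of the path. Along the path, the bond orders are of Wiberg's kind, in the IAO basis. The atom to watch is C8, with its two bonds to the bridgeheads. 24% into the stretch of the path in which the bonds change, the electronic energy at B3LYP-D3(BJ)/def2-SVP in the gas phase stands at 25.8 kcal/mol above the minimum at the reactant end of the path; C3-C8 is 1.77 Å long (bond order 0.75), C6-C8 is 1.90 Å long (0.66).

Where on the path does the transition state lie? The transition state comes at 48% of the stretch of the path in which the bonds change. The blind forecast that the transition state would be early does not hold: judged by how far the bond changes have come, the transition state is central.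

How high is this point? The climb comes out as a 36.0 kcal/mol barrier in electronic energy above the minimum at the reactant end of the path at B3LYP-D3(BJ)/def2-SVP in the gas phase, beside a 39.3 kcal/mol barrier in electronic energy above the minimum at the reactant end of the path at ωB97M-V/def2-TZVP//B3LYP-D3(BJ)/def2-SVP in the gas phase. As to the height of the climb, the blind forecast of 26.0 kcal/mol for the barrier in electronic energy above the minimum at the reactant end of the path at B3LYP-D3(BJ)/def2-SVP in the gas phase came out 10.0 kcal/mol too low.

Do the two bridge bonds change together or one after the other? C3-C8 reaches half of its change at 46% of the stretch of the path in which the bonds change, and C6-C8 reaches half of its change at 42% of that stretch. For the sequence of the two, the blind forecast that C3-C8 would change before C6-C8 along the path has the numbers leaning against it: they put C6-C8 ahead, though not by enough on every measure for a firm call.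

In how many stages does the path run? The forecast that the path would run in one stage holds: the path runs in one stage.

Beyond the transition state, the same two bridge bonds remain the ones to look at, now with carbon monoxide departing from the ring. 77% into the stretch of the path in which the bonds change, the electronic energy at B3LYP-D3(BJ)/def2-SVP in the gas phase stands at 27.8 kcal/mol above the minimum at the reactant end of the path; C3-C8 is 2.37 Å long (bond order 0.14), C6-C8 is 2.43 Å long (0.12).

At 77% of that stretch the path is not yet at its end: the energy there lies 18.3 kcal/mol above the minimum at the product end of the path. The calculation gives a reaction energy of 9.5 kcal/mol in electronic energy between the minima at the two ends of the path at B3LYP-D3(BJ)/def2-SVP in the gas phase. The forecast of a strongly exothermic step does not hold at this level: between these minima the step is uphill.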